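`C[c:6]1[nH][c:1](N)[n:5][c:9]1O`

Student: If a paper quotes a barrier for this ring closure, how much does the number depend on the level at which it was obtained?

Tutor: Begin with the bonds. One new bond has to be made, C1-C6, and it forms across the five-membered ring of `C[c:6]1[nH][c:1](N)[n:5][c:9]1O`. In that ring C1 carries the amino group and C6 carries the methyl group, and both are attached to the same ring nitrogen, the one that bears a hydrogen. Joining C1 to C6 therefore closes a three-membered ring out of those two carbons and that nitrogen. The ring of five is thereby divided, and the product `C[C:6]12N[C:1]1(N)[N:5]=[C:9]2O` holds two small rings that share the new bond. No bond breaks as drawn. The remaining changes are shifts of bond order around the ring. C9-C6 drops to a single bond. C9-N5 rises to a double bond. C1-N5 drops to a single bond. At the saddle point the reacting atoms C1 and C6 form a ring of three atoms with the bridging nitrogen.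

Now to your question. The saddle point and the minima on both sides of it were optimised once, at a single level, and every other level is a single point on those same structures. A convention is needed ahead of any energy: unless something else is named, an energy here is an electronic energy at B3LYP-D3(BJ)/def2-SVP in the gas phase, and a barrier is counted from the minimum at the reactant end of the path.

How high is the climb to the saddle point at the level that found the geometries? The calculation gives a barrier in electronic energy above the minimum at the reactant end of the path at B3LYP-D3(BJ)/def2-SVP in the gas phase that comes to 84.3 kcal/mol. And where does the product end lie? There the calculation gives a reaction energy in electronic energy between the minima at the two ends of the path at B3LYP-D3(BJ)/def2-SVP in the gas phase that comes to 75.7 kcal/mol.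

What happens to these two numbers when the structures are kept and the level is exchanged? Take the other two levels in turn. For the climb, the next calculation gives a barrier in electronic energy above the minimum at the reactant end of the path at M06-2X/def2-TZVP//B3LYP-D3(BJ)/def2-SVP in the gas phase that comes to 80.0 kcal/mol. As for the shift, set against B3LYP-D3(BJ)/def2-SVP, M06-2X/def2-TZVP//B3LYP-D3(BJ)/def2-SVP lowers the barrier, counted from the minimum at the reactant end of the path, by 4.3 kcal/mol, both in electronic energy in the gas phase. For the product end the same calculation gives a reaction energy in electronic energy between the minima at the two ends of the path at M06-2X/def2-TZVP//B3LYP-D3(BJ)/def2-SVP in the gas phase that comes to 70.0 kcal/mol.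

Then comes the third level. Here the calculation gives a barrier in electronic energy above the minimum at the reactant end of the path at ωB97M-V/def2-TZVP//B3LYP-D3(BJ)/def2-SVP in the gas phase that comes to 79.3 kcal/mol. Beside it stands a reaction energy in electronic energy between the minima at the two ends of the path at ωB97M-V/def2-TZVP//B3LYP-D3(BJ)/def2-SVP in the gas phase that comes to 68.5 kcal/mol. As for the shift of the barrier, set against B3LYP-D3(BJ)/def2-SVP, ωB97M-V/def2-TZVP//B3LYP-D3(BJ)/def2-SVP lowers the barrier, counted from the minimum at the reactant end of the path, by 5.0 kcal/mol, both in electronic energy in the gas phase.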